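Question: for the rearrangement `[H]/N=C(/C)[C:2]([OH:8])([CH:7]=[O:6])[CH3:5]>>[H]/N=C(/C)[C:2](=[O:8])[CH:7]([OH:6])[CH3:5]`, what would somebody who sees only the structures say about the barrier, the two carbon-carbon distances at the saddle point and the position of the transition state, and what does the calculation give?

The forecaster thought at once of a methyl shift between neighbouring carbons, coupled to the move of a proton between the two oxygens. The forecaster reasoned that the oxygen giving up its proton should take on carbonyl character and push the methyl group off its carbon. It reasoned that the proton arriving at the other oxygen should make the aldehyde carbon ready to accept the migrating carbon. To the forecaster, a methyl group has no pi system that could support a bridging arrangement, so it expected two weak partial bonds in a three-centre carbon array. On top of that, the forecaster expected the proton transfer between the oxygens to add to the cost. The forecaster assumed that the imine next to the developing ketone would help somewhat, but it judged that this would leave the cost of bridging in place. A costly climb was therefore expected. For the geometry, the forecaster pictured the methyl carbon almost evenly between the two carbons, with both partial bonds stretched. It guessed the breaking bond to be the shorter of the two, since the accepting carbon should still be partly carbonyl-like. The forecaster assumed that the two sides would stand close in energy. The forecaster inferred a central transition state from that closeness and the even bridge.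

Now the structures themselves. In the reactant `[H]/N=C(/C)[C:2]([OH:8])([CH:7]=[O:6])[CH3:5]`, C2 carries the hydroxyl group, the methyl carbon C5, the aldehyde carbon C7 and the imine carbon. In the product `[H]/N=C(/C)[C:2](=[O:8])[CH:7]([OH:6])[CH3:5]`, C5 is bonded to C7, and the former H8 is bonded to O6. Four bonds are made or lost between these two pictures. C7-C5 forms and O6-H8 forms. C5-C2 breaks and O8-H8 breaks. Alongside them, C2-O8 rises to a double bond, and C7-O6 drops to a single bond. The reacting atoms form a ring of six atoms at the transition state.

For the distances, the calculation gives 1.89 Å for C7-C5 and 1.66 Å for O6-H8 and 2.16 Å for C5-C2 and 1.04 Å for O8-H8 at the transition state. The guess that the breaking carbon-carbon bond would be shorter than the forming one does not hold. The next question is how far each bond has changed, and one convention is needed for it: by bond order is meant the Wiberg bond order in the IAO basis, by charge the IAO charge, at B3LYP-D3(BJ)/def2-SVP on the data set's geometries. For the two carbon-carbon bonds the calculation gives C7-C5 with a bond order of 0.50 at the transition state and C5-C2 with a bond order of 0.32. As shares of the change, C5-C2 has made 67% of its change in bond order, and C7-C5 has made 50% of its change in bond order. For the proton, O8-H8 has made 20% of its change in bond order, and O6-H8 has made 18% of its change in bond order. The two carbon-oxygen bonds appear as C2-O8 with a bond order of 1.30 and C7-O6 with a bond order of 1.40. Over the set, on average the four forming and breaking bonds stand at 39% of their change in bond order. The calculation also gives a synchronicity of 0.66 at the transition state. The charges at the migrating carbon and at the receiving oxygen are -0.42 e on C5 at the transition state and -0.58 e on O6.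

Now the energies, with their convention: energies are given in electronic energy at B3LYP-D3/TZVP in the gas phase, unless something else is named, and a barrier is counted from the reactant as the data set optimised it on its own. The energies are the RGD1 data set's own, at B3LYP-D3/TZVP; the set assigned the saddle point to this reaction with a trained classifier and reports no path followed from it at a DFT level; bond orders and charges are ours, at B3LYP-D3(BJ)/def2-SVP on the data set's geometries. For the forward climb the calculation gives a barrier of 47.4 kcal/mol in electronic energy at B3LYP-D3/TZVP in the gas phase (above the reactant as the data set optimised it on its own). Between the two sides it gives a reaction energy of -2.5 kcal/mol in electronic energy at B3LYP-D3/TZVP in the gas phase (between the molecules of the two sides, each as the data set optimised it on its own). For the back reaction it gives a reverse barrier of 49.9 kcal/mol in electronic energy at B3LYP-D3/TZVP in the gas phase (above the product as the data set optimised it on its own).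

The verdicts come item by item. On the height of the climb: the blind forecast of 45.0 kcal/mol for the barrier in electronic energy at B3LYP-D3/TZVP in the gas phase (above the reactant as the data set optimised it on its own) came out 2.4 kcal/mol too low. On the forming carbon-carbon bond: the blind forecast of 2.12 Å for C7-C5 at the transition state came out 0.23 Å too long. On the breaking carbon-carbon bond: the forecast of 2.02 Å for C5-C2 came out 0.14 Å too short, which counts as a hit. On where the saddle point stands: the blind forecast that the transition state would be central does not hold: the saddle point is early.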